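`C[C@H:8]1[CH:5]=[C:1](C2OCCO2)[CH2:4][N:7]=[N:2]1`

C8-N2 and C4-N7 are the two bonds that have to break in `C[C@H:8]1[CH:5]=[C:1](C2OCCO2)[CH2:4][N:7]=[N:2]1>>C/[CH:8]=[CH:5]/[C:1](C1OCCO1)=[CH2:4].[N:7]#[N:2]`, and every other change is a change of order between atoms already joined.

The step drawn here, read from left to right, is a retro-Diels-Alder loss of dinitrogen from a 3,6-dihydropyridazine to a diene.

What is the reactant? It is a six-membered ring of C8, C5, C1, C4, N7 and N2. The two nitrogen atoms are neighbours, joined by a double bond; N2 is bonded to C8, and N7 to C4. The one carbon-carbon double bond of the ring lies between C5 and C1, across the ring from N7-N2.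

What stands on the ring carbons? C8 is a stereocentre and bears a methyl group and one hydrogen. C5 bears one hydrogen. C4 is a methylene group. C1 bears the only other substituent, a dioxolane ring, attached through its carbon between the two oxygen atoms.

Which bonds change, and how? C8-N2 and C4-N7 break. C8-C5 rises to a double bond, and so does C1-C4. C5-C1 drops to a single bond. N7-N2 rises to a triple bond. The methyl group and the dioxolane ring appear in none of these changes.

What comes out? Two molecules do. One is dinitrogen, N7 and N2 with no other atom attached. The other is an open-chain diene, whose new double bonds are C8-C5 and C1-C4. The stereocentre at C8 is lost; as drawn, the methyl group and C1 are trans across C8-C5, and C4 is now a terminal methylene end.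

Counted from the reactant at its lowest located minimum; in this class one molecule passes through the saddle point; all at B3LYP-D3(BJ)/def2-SVP in the gas phase, the geometries and harmonic frequencies too.

Added here is the change in zero-point energy, the energy that a molecule's vibrations keep even at absolute zero.

In electronic energy 8.8 kcal/mol, with zero-point energy 7.2 kcal/mol: this reaction's correction comes to -1.6 kcal/mol.

In the 337 reactions counted for this class the median correction is -1.8 kcal/mol, four in five from -2.0 kcal/mol to -1.6 kcal/mol.

Among these reactions a correction of -1.8 kcal/mol brought the electronic barrier to the one with zero-point energy, within a margin of 0.2 kcal/mol, in at least four cases in five.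

What the median correction gives here, 7.0 kcal/mol, misses the computed 7.2 kcal/mol by 0.2 kcal/mol: inside the margin.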